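The heavy atoms of the bonds to be made and broken carry their labels in the reaction as drawn, `[BH3-:5][NH3+:7].C[C:6](C)=[N:8]c1ccco1>>[BH2:5][NH2:7].C[CH:6](C)[NH:8]c1ccco1`. As drawn, from left to right, this step is a transfer of two hydrogens from an amine borane to an imine. H7-N8 and H5-C6 form, and H7-N7 and B5-H5 break. The amine borane `[BH3-:5][NH3+:7]` is ammonia borane, with B5 directly bonded to N7. B5 bears three hydrogens, H5 among them, and carries a formal negative charge. N7 bears three hydrogens, H7 among them, and carries a formal positive charge. The imine `C[C:6](C)=[N:8]c1ccco1` has its double bond between C6 and N8. C6 bears two methyl groups. N8 bears a furan ring, a five-membered ring with one oxygen, joined to N8 through the ring carbon adjacent to that oxygen. C6-N8 drops to a single bond. In the amine `C[CH:6](C)[NH:8]c1ccco1`, C6 now bears the former H5 and the two methyl groups, and N8 bears the former H7 and the furan ring. In `[BH2:5][NH2:7]`, B5 and N7 each bear two hydrogens and are formally neutral. Barriers from the separated molecules, in electronic energy, in the gas phase, on geometries optimised at B3LYP-D3(BJ)/def2-SVP. At B3LYP-D3(BJ)/def2-SVP this step's barrier is 5.3 kcal/mol, at ωB97M-V/def2-TZVP 11.1 kcal/mol: a move by +5.8 kcal/mol. Of its class 73 steps are computed alike: for them that move has a median of +7.3 kcal/mol, and eight of ten lie between +6.9 kcal/mol and +8.7 kcal/mol: this step lies under the lower end of that span. The barrier at B3LYP-D3(BJ)/def2-SVP with the class's median added came within 1.4 kcal/mol of the barrier at ωB97M-V/def2-TZVP in eight of ten or more of these steps: allow for as much on a next step of the class. On this step itself the barrier at B3LYP-D3(BJ)/def2-SVP lies 5.8 kcal/mol from the one at ωB97M-V/def2-TZVP; the median added brings it to 12.6 kcal/mol, 1.5 kcal/mol away: outside the allowance. The 73 steps counted do not include this step.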